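`F[C:7]F.C[C:5](Cl)=[CH2:1]>>C[C@@:5]1(Cl)[C:7](F)(F)[CH2:1]1`

`F[C:7]F.C[C:5](C(F)(F)F)=[CH2:1]>>C[C@@:5]1(C(F)(F)F)[C:7](F)(F)[CH2:1]1`

One class holds both reactions shown: taken from left to right as drawn, either one is an addition of a singlet carbene to an alkene (cyclopropanation).

A single group separates the two reactions: C5 carries a chlorine atom in the chloro member and a trifluoromethyl group in the trifluoromethyl member. The left-hand side of each reaction holds two separate molecules: difluorocarbene, whose carbon C7 bears two fluorine atoms, and an alkene whose double bond joins the methylene carbon C1 to C5, which also bears a methyl group. The right-hand side holds one molecule, built on a three-membered carbon ring of C1, C5 and C7. In both members the right-hand side has two bonds that the left-hand side lacks: C7-C1 and C7-C5. The double bond between C1 and C5 is gone: C1-C5 drops to a single bond and forms the third side of the ring. The changed group stands on C5 on both sides of each reaction, bonded directly to an atom whose bonds change: to an alkene carbon on the left-hand side and to a ring carbon on the right-hand side. In the trifluoromethyl member, the carbon of the group is the atom bonded to C5, and the three fluorine atoms are bonded to that carbon.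

Which member has the lower, that is the more negative, reaction energy is said only for differences above 1.0 kcal/mol; at neither level is a structure relaxed again: reactants and products stand as optimised at B3LYP-D3(BJ)/def2-SVP; a reaction energy is, for both members, the difference between the separate, relaxed molecules of the two sides, left-hand side subtracted from right-hand side; the reaction energies compared are electronic ones, for the gas phase. Taken at B3LYP-D3(BJ)/def2-SVP, the reaction energy is -51.1 kcal/mol in the chloro member's case and -54.9 kcal/mol in the trifluoromethyl member's; the trifluoromethyl member's reaction energy is the lower of the two, by 3.8 kcal/mol. At ωB97M-V/def2-TZVP the reaction energy of the chloro member is -46.0 kcal/mol and that of the trifluoromethyl member -48.8 kcal/mol, so that the trifluoromethyl member lies 2.8 kcal/mol lower. On paper, the trifluoromethyl member's reaction forwards and the chloro member's backwards add up to an exchange, whose energy is the trifluoromethyl member's reaction energy less the chloro member's. On going from B3LYP-D3(BJ)/def2-SVP to ωB97M-V/def2-TZVP the reaction energy of the chloro member shifts by +5.1 kcal/mol, the one of the trifluoromethyl member by +6.1 kcal/mol: the difference goes from -3.8 kcal/mol to -2.8 kcal/mol, a change of 1.0 kcal/mol. The count for this class covers 108 pairs built from 79 reactions: a pair's difference changes by a median of 0.4 kcal/mol, against 5.1 kcal/mol for a reaction energy alone, both as sizes; in eight pairs out of ten the change is 0.7 kcal/mol or less; ranking is possible at B3LYP-D3(BJ)/def2-SVP for 67 pairs: at ωB97M-V/def2-TZVP the ranking comes out the same in 56, opposite in none, too close to call in 11; the pairs counted for the class include this pair. If a pair is a new one of this class, the difference at ωB97M-V/def2-TZVP can be put equal to the one at B3LYP-D3(BJ)/def2-SVP, a rule that is off by 0.7 kcal/mol or less eight times out of ten; the lower member stays the lower in 56 of 67 pairs that can be ranked; a difference changes by 0.4 kcal/mol in the median, a reaction energy on its own shifts by 5.1 kcal/mol: at least twice as much; the accuracy of either level is not what these counts test. This pair: a change of 1.0 kcal/mol in the difference, outside the 0.7 kcal/mol that covers eight pairs in ten; the trifluoromethyl member stays the lower member, at B3LYP-D3(BJ)/def2-SVP and at ωB97M-V/def2-TZVP.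

How often such an estimate holds was counted on some computed cases of the class; for further cases it may hold less often.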